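`C[CH2:7][CH:2](C[C:1](O)=[O:9])[OH:3]`

In the reactant, C2 carries the hydroxyl oxygen O3, with its hydrogen H3, and an ethyl group attached through C7. A methylene links C2 to C1, the carbon of the carboxylic acid group, where O9 is the carbonyl oxygen and a second oxygen stands as the hydroxyl group. The reaction as drawn is `C[CH2:7][CH:2](C[C:1](O)=[O:9])[OH:3]>>C[CH2:7][C:1](O)(C[CH:2]=[O:3])[OH:9]`. The ethyl group leaves C2 for C1 and H3 leaves O3 for O9: C1-C7 forms and O9-H3 forms, while C7-C2 breaks and O3-H3 breaks. C2-O3 rises to a double bond, giving an aldehyde at C2, and C1-O9 drops to a single bond, so that C1 ends with two hydroxyl groups and the ethyl group. At the transition state the reacting atoms form a ring of six atoms.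

The forecaster reasoned that a neutral alkyl shift with no charge-stabilising cation or anion available would be costly. It reasoned that the proton transfer would be the easier motion, so O3-H3 should change earlier than C1-C7. The forecaster pictured C7 completing its transit in a distinct second phase beyond the single saddle point, which would make a path of two stages. The transition state would then be central, with the proton largely moved and the alkyl shift incomplete there.

Two conventions apply from here on. What follows is electronic energy at B3LYP-D3(BJ)/def2-SVP in the gas phase wherever nothing else is named, with each barrier counted from the minimum at the reactant end of the path. By bond order is meant the Wiberg bond order in the IAO basis, by charge the IAO charge.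

Two atoms carry the change along the path, C7 and H3. 4% into the stretch of the path in which the bonds change, the electronic energy at B3LYP-D3(BJ)/def2-SVP in the gas phase stands at 24.0 kcal/mol above the minimum at the reactant end of the path; C1-C7 is 2.54 Å long (bond order 0.01), O9-H3 is 1.69 Å long (0.10), C7-C2 is 1.76 Å long (0.91), O3-H3 is 0.97 Å long (0.77).

Where does the transition state lie? The transition state comes at 50% of the stretch of the path in which the bonds change. The blind forecast that the transition state would be central holds: judged by how far the bond changes have come, the transition state is central.

How high does the path reach there? The calculation gives a barrier of 76.5 kcal/mol in electronic energy above the minimum at the reactant end of the path at B3LYP-D3(BJ)/def2-SVP in the gas phase. Beside it stands a barrier of 82.2 kcal/mol in electronic energy above the minimum at the reactant end of the path at ωB97M-V/def2-TZVP//B3LYP-D3(BJ)/def2-SVP in the gas phase. On the height of the saddle point, the blind forecast of 52.0 kcal/mol for the barrier in electronic energy above the minimum at the reactant end of the path at B3LYP-D3(BJ)/def2-SVP in the gas phase came out 24.5 kcal/mol too low.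

How many stages does the path have? The blind forecast that the path would run in two stages does not hold: the path runs in one stage.

And how do the two bonds to H3 move relative to each other? Along the path O3-H3 and O9-H3 change together.

At what point of the path do C7-C2 and C1-C7 reach the middle of their change? C7-C2 is half changed at 44% of the stretch of the path in which the bonds change, and C1-C7 is half changed at 59% of that stretch. As to the sequence, the blind forecast that O3-H3 would change before C1-C7 along the path stays open: the calculation does not settle it.

C7 and H3 can be followed once more, toward the product side of the saddle point. 96% into the stretch of the path in which the bonds change, the electronic energy at B3LYP-D3(BJ)/def2-SVP in the gas phase stands at 42.9 kcal/mol above the minimum at the reactant end of the path; C1-C7 is 1.76 Å long (bond order 0.87), O9-H3 is 0.98 Å long (0.77), C7-C2 is 2.50 Å long (0.02), O3-H3 is 1.74 Å long (0.09).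

The point at 96% of that stretch is not the path's end: its energy stands 24.5 kcal/mol above the minimum at the product end of the path. The calculation finds a reaction energy of 18.4 kcal/mol in electronic energy between the minima at the two ends of the path at B3LYP-D3(BJ)/def2-SVP in the gas phase.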